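Student: When fluoroketene meets cyclobutene, which of the two new bonds closes first, and how high is the climb?

Start with what is drawn. The ketene is `O=[C:6]=[CH:2]F`. Its central carbon C6 carries the oxygen on one side and is double-bonded to C2 on the other. C2 bears a hydrogen and the fluorine. The alkene is `C1C[CH:5]=[CH:8]1`, a four-membered ring in which C5 and C8 share the double bond and two methylene groups complete the ring. The product `O=[C:6]1[C@@H:2](F)[C@H:5]2CC[C@@H:8]12` has two four-membered rings fused along C8-C5. To get there, C2-C5 forms and C6-C8 forms. C2-C6 drops to a single bond, and so does C8-C5.

A forecaster who saw only these structures reasoned as follows. It reasoned that the central ketene carbon is the electrophilic site and would bond to its alkene carbon ahead of the fluorine-bearing end. The forecaster thought the fluorine should make the ketene more reactive, but it judged that an alkene without a donor group would leave a barrier of ordinary height for a thermal cycloaddition. The forecaster pictured one new bond already developed at the saddle point and the other still long, and it concluded that the transition state would on balance be central. The forecaster argued that such staggered bond making through one saddle point should give a path in two stages, with ring closure at the fluorinated carbon as the second.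

Now walk the path. Two conventions are needed for that. On energies: unless something else is named, an energy here is an electronic energy at B3LYP-D3(BJ)/def2-SVP in the gas phase, and a barrier is counted from the complex of the two partners. On bonding: by bond order is meant the Wiberg bond order in the IAO basis, by charge the IAO charge.

Look at the two contacts between the partners at the top of the climb: at 25% of the stretch of the path in which the bonds change the electronic energy at B3LYP-D3(BJ)/def2-SVP in the gas phase is 8.0 kcal/mol above the complex of the two partners, with C2-C5 at 2.61 Å (bond order 0.18), C6-C8 at 1.87 Å (0.48). That energy is the path's own summit, and the calculation gives a barrier of 8.0 kcal/mol in electronic energy above the complex of the two partners at B3LYP-D3(BJ)/def2-SVP in the gas phase. A single-point refinement on the same geometry yields a barrier of 10.7 kcal/mol in electronic energy above the complex of the two partners at ωB97M-V/def2-TZVP//B3LYP-D3(BJ)/def2-SVP in the gas phase. As for the height, the blind forecast of 24.0 kcal/mol for the barrier in electronic energy above the complex of the two partners at B3LYP-D3(BJ)/def2-SVP in the gas phase was 16.0 kcal/mol too high.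

Where on the path does this summit stand? The blind forecast that the transition state would be central does not hold: judged by how far the bond changes have come, the transition state is early.

Next, watch the contact at the fluorinated carbon beyond the summit. In the calculation, at 76% of the stretch of the path in which the bonds change the electronic energy at B3LYP-D3(BJ)/def2-SVP in the gas phase is 8.4 kcal/mol below the complex of the two partners, with C2-C5 at 1.94 Å (bond order 0.73), C6-C8 at 1.55 Å (0.88).

That leaves your question about the sequence, and the one about the form of the path. The blind forecast that C6-C8 would change before C2-C5 along the path holds: along the path C2-C5 lags behind C6-C8. On the number of stages, the forecast that the path would run in two stages does not hold: the path runs in one stage.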